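The step drawn as `[H]/[N:9]=[CH:8]/[CH:6]1C(=C)N[C:3]1=C>>C=C1N[C:3](=C)[NH:9][CH:8]=[CH:6]1` starts from a four-membered ring that carries an imine group. Its class: steps of two public data sets, computed anew, in which bonds between the same elements form, break and change their order in the same pattern.

What makes up the ring of the reactant? It consists of C3, C6, a ring nitrogen with its hydrogen, and one unlabelled carbon. C3 and the unlabelled carbon stand on either side of the ring nitrogen, and each carries an exocyclic methylene group. C3 and C6 are joined by a single bond, and C6 lies between C3 and the unlabelled carbon.

What sits on C6? It carries one hydrogen and the imine group, which is attached through C8. C8 carries one hydrogen and is doubly bonded to N9, and N9 carries one hydrogen. Along the chain through C8 and C6, N9 stands three bonds from C3.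

Which bonds change? The N9-C3 bond forms and the C3-C6 bond breaks. The C8-C6 bond rises to a double bond and the N9-C8 bond drops to a single bond. At the saddle point the reacting atoms C3, C6, C8 and N9 form a ring of four atoms. Every hydrogen stays on the atom that carries it in the reactant.

What is new in the product? The new ring has six members and two nitrogens, with C3 between those nitrogens and still carrying its methylene group. N9 now carries C3, C8 and its hydrogen. C8 and C6 each carry one hydrogen and share the double bond of the ring.

On geometries from B3LYP-D3(BJ)/def2-SVP throughout: electronic energies in the gas phase, with barriers from the minimum at the reactant end of the path. 57.5 kcal/mol at B3LYP/def2-SVP, 56.6 kcal/mol at B3LYP-D3(BJ)/def2-SVP: this step's barrier moves by -0.9 kcal/mol between the two. In its class, 282 steps computed alike, the same change comes to -0.1 kcal/mol in the median and to between -0.8 kcal/mol and +0.5 kcal/mol in eight of ten: this step lies under the lower end of that span. A small median move, -0.1 kcal/mol: what counts on a next step of this class computed alike is the allowance, 0.7 kcal/mol around the barrier at B3LYP/def2-SVP with the median added: it held in eight of ten or more of these steps. This step's own sum, 57.4 kcal/mol, misses its barrier at B3LYP-D3(BJ)/def2-SVP by 0.8 kcal/mol: more than the allowance; with nothing added the two barriers lie 0.9 kcal/mol apart; this step is one of the 282 steps counted.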